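What could a forecaster see here? It could see the drawn structures, the bonds that change and what was asked, but no number of the calculation: no energy, no length, no bond order. The reaction as drawn is `[O:4]=[C:8](C)[O:1][C@@H:7]1CS[C@H]([C@@H]([C@H:5]1O)O)Sc1ccc(C#N)cc1>>C[C:8](=[O:1])[OH:4].c1cc(ccc1C#N)S[C@H]1[C@@H]([C:5](=[CH:7]CS1)O)O`. Read left to right, the step is a loss of acetic acid from an acetate.

The reactant contains a six-membered ring with one sulfur atom. C5 and C7 are neighbours in that ring. C5 bears a hydroxyl group and H5, C7 bears O1, and O1 is joined to C8, which carries O4. On the drawing, O4-H5 forms, O1-C7 breaks and C5-H5 breaks. In the products C7-C5 becomes a double bond, C8-O1 turns into a double bond and C8-O4 turns into a single bond.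

What has to be known first is how high the barrier stands, and the structures offer only arguments for that. The forecaster pictured O4 taking H5 from C5 as O1 leaves C7. The forecaster reasoned that a secondary C7 should support a positive charge. It reasoned that the hydroxyl group on C5 should weaken the departing carbon-hydrogen bond and stabilise the emerging enol double bond. Against these gains the forecaster expected a cost from the twist that the ring needs. Weak contacts between the ring hydroxyl groups and the ester should also be partly lost. The forecaster concluded that in the gas phase the step should remain costly.

What about H5 itself? The forecaster expected H5 to sit near the middle between C5 and O4. It reasoned that a hydroxyl-activated C5 and a basic developing acetate should mean substantial transfer.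

So how high is the climb? OrbMol v2 (a neural network potential) yielded energies and geometries. The potential was trained to match ωB97M-V with def2-TZVPD. Electronic energies were corrected by a small network trained on related steps at the potential's target DFT level. Gas-phase electronic energy is meant, counted from the reactant-side minimum. The calculation puts the step at an activation barrier of 46.9 kcal/mol. The blind guess of 44.0 kcal/mol for the barrier lies 2.9 kcal/mol under the calculated value. The barrier comes from one initial conformer.

And what separates the two sides in energy? The answer is an energy of reaction of -1.3 kcal/mol from one end of the path to the other, where the products lie together as one complex.

Next comes the geometry, and the bond to the leaving oxygen is the plainest place to ask. The optimised structures show O1-C7 at 1.44 Å at the reactant end and O1-C7 measuring 2.00 Å at the saddle. Wiberg bond orders come from GFN2-xTB. That same bond carries a bond order of 0.31 for O1-C7 in the transition state.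

What do the neighbouring bonds look like? Around C8 the computation yields a bond order of 1.50 for C8-O1 and a bond order of 1.38 for C8-O4. The ring bond between the two carbons has a bond order of 1.34 for C7-C5.

That leaves the two bonds at H5. On the carbon side the optimised structure carries a bond order of 0.42 for C5-H5. The geometries there show C5-H5 of length 1.09 Å at the reactant end and C5-H5 measuring 1.34 Å in the transition structure. The guess of 1.31 Å for C5-H5 is 0.03 Å shorter than the calculated value.

On the oxygen side the figure is a bond order of 0.41 for O4-H5. The calculated distances are O4-H5 measuring 0.98 Å at the product end and O4-H5 measuring 1.26 Å in the transition structure. The guess of 1.28 Å for O4-H5 is 0.02 Å longer than the calculated value. Zero-point energy is left out of the electronic energies, and a hydrogen moves in this step.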